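Exam question: describe how `c1ccc([NH2+:6][BH3-:5])cc1.C[C:4](CF)=[O:2]>>c1ccc([NH:6][BH2:5])cc1.C[C@H:4](CF)[OH:2]` runs from the reactant end of its path to the product end, and say where its transition state lies.

Two bonds have to be made, H6-O2 and H5-C4, and two have to be broken, H6-N6 and B5-H5. As drawn, from left to right, this step is a transfer of two hydrogens from an amine borane to a carbonyl group. On the left, `c1ccc([NH2+:6][BH3-:5])cc1` has the boron atom B5 bonded to the nitrogen atom N6. B5 carries H5 and two further hydrogens and bears a formal negative charge. N6 carries H6, one further hydrogen and the phenyl ring, and it bears a formal positive charge. Its partner `C[C:4](CF)=[O:2]` has the carbonyl carbon C4, which holds a methyl group and a fluoromethyl group and is double-bonded to O2. Reading across the arrow, H5 leaves B5 and ends on C4. H6 leaves N6 and ends on O2. C4-O2 drops to a single bond, and in `C[C@H:4](CF)[OH:2]` C4 is a stereocentre. In `c1ccc([NH:6][BH2:5])cc1`, B5 keeps two hydrogens and N6 keeps one, and neither atom bears a formal charge.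

For the numbers that come now, energies are given in electronic energy at B3LYP-D3(BJ)/def2-SVP in the gas phase and a barrier is counted from the complex of the two partners, unless something else is named. By bond order is meant the Wiberg bond order in the IAO basis, by charge the IAO charge.

The atoms to watch along the path are the hydrogens H6 and H5: the point at 2% of the stretch of the path in which the bonds change has an electronic energy at B3LYP-D3(BJ)/def2-SVP in the gas phase of 6.0 kcal/mol above the complex of the two partners, with 1.71 Å for H6-O2 (bond order 0.09), 2.05 Å for H5-C4 (0.05), 1.04 Å for H6-N6 (0.80), 1.22 Å for B5-H5 (0.91).

How high is the barrier? The climb comes out as a barrier of 11.8 kcal/mol at B3LYP-D3(BJ)/def2-SVP in the gas phase, in electronic energy, above the complex of the two partners, and beside it stands a barrier of 16.0 kcal/mol at ωB97M-V/def2-TZVP//B3LYP-D3(BJ)/def2-SVP in the gas phase, in electronic energy, above the complex of the two partners.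

Where does the transition state lie? 33% of the stretch of the path in which the bonds change lies before the transition state. Early or late is judged here by the bond orders: on average the four forming and breaking bonds have come 37% of their way at the transition state (early under 40%, late over 60%), which makes it early; the place on the way, in per cent of the stretch, is a second measure.

Do the bonds change together or one after the other? Along the path H6-O2 and H6-N6 change together. Along the path the bonds change in one stage. For the pair of bonds at H5, H5-C4 is half changed at 34% of the stretch of the path in which the bonds change, and B5-H5 is half changed at 34% of that stretch. Turning to the transition state itself, at the transition state, B5-H5 and H5-C4 are about equally far along, and at the transition state, H5-C4 is further along than H6-N6.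

The bonds to look at now are B5-H5 and H6-N6, the two that break: the point at 100% of the stretch of the path in which the bonds change has an electronic energy at B3LYP-D3(BJ)/def2-SVP in the gas phase of 9.8 kcal/mol below the complex of the two partners, with 0.97 Å for H6-O2 (bond order 0.82), 1.11 Å for H5-C4 (0.88), 2.04 Å for H6-N6 (0.05), 2.00 Å for B5-H5 (0.05).

The point at 100% of that stretch is not the path's end: its energy stands 8.8 kcal/mol above the minimum at the product end of the path. The calculation puts the step as a whole at a -18.6 kcal/mol reaction energy at B3LYP-D3(BJ)/def2-SVP in the gas phase, in electronic energy, between the minima at the two ends of the path.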